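What can be known before any calculation? A forecaster could see the two structures and which bonds change; it could see no energy, no length and no charge. The drawn reaction is `[CH2:3]=[N+:6]=[N-:5].C1CC[C:8](C2OCCO2)=[CH:9]C1>>C1CC[C@:8]2(C3OCCO3)[CH2:3][N:6]=[N:5][C@@H:9]2C1`.

As drawn, from left to right, this step is a 1,3-dipolar cycloaddition of a diazo compound to an alkene.

Partner A is `[CH2:3]=[N+:6]=[N-:5]`, which bears C3, N5 and N6, and partner B is `[CH:9]1=[C:8](C2OCCO2)CCCC1`, which bears C8 and C9. In the drawing, C8 is bonded to C9, to a ring carbon and to the acetal carbon, while C9 is bonded to C8, to a ring carbon and to a hydrogen. The bonds C3-C8 and N5-C9 form. C8-C9 drops to a single bond, and C3-N6 drops to a single bond. The product has a new five-membered ring of C3, N6, N5, C9 and C8.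

The forecaster reasoned that the substituted double bond would raise the barrier. It reasoned that the carbon end of the dipole would have to reach a centre on its way to becoming quaternary, and that the alkyl groups would make the double bond less electrophilic. The forecaster expected the acetal group to offset this only in part. It thought that ordering the two partners into a ring would cost free energy as well. The forecaster expected the substitution at C8 to keep C3-C8 the longer forming bond, and it expected N5-C9 to close somewhat further at the carbon with the hydrogen. The forecaster concluded that the transition state would sit near the middle of the path, with both bonds still open.

How many stages lie between the two ends? The path has a single stage, and the transition state has a single imaginary frequency of 455i cm-1. There the reacting atoms form a ring of five atoms.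

How long are the forming bonds at that point? In the calculation, the path ends with C3-C8 at 1.54 Å at the product end of the path, and the optimised structure has C3-C8 at 2.21 Å at the transition state. The forecast of 2.35 Å for C3-C8 came out 0.14 Å too long, which counts as a hit. The other forming bond ends with N5-C9 at 1.49 Å at the product end of the path, and the optimised structure has N5-C9 at 2.29 Å at the transition state. The forecast of 2.25 Å for N5-C9 came out 0.04 Å too short, which counts as a hit. The guess that C3-C8 would be the longer forming bond does not hold, however: at the transition state it is the shorter of the two.

A length leaves open how much bonding is present, so a second measure is needed. By bond order is meant the Wiberg bond order in the IAO basis, by charge the IAO charge, at B3LYP-D3(BJ)/def2-SVP. The forming bonds carry a bond order of 0.36 for C3-C8 at the transition state and a bond order of 0.31 for N5-C9. Among the bonds already drawn in the partners, the same structure carries a bond order of 1.30 for C3-N6, a bond order of 1.51 for C8-C9 and a bond order of 2.26 for N6-N5.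

How far along the path does that place the structure? The two forming bonds have made 34% of their change in bond order on average. At the transition state, C3-C8 and N5-C9 are about equally far along. As to the position of the saddle point on the path, the blind forecast that the transition state would be central does not hold: the saddle point is early.

What remains is the cost of getting there. What follows is free energy (low modes after Grimme, 1 M) at ωB97M-V/def2-TZVP on geometries from B3LYP-D3(BJ)/def2-SVP in the gas phase, with each barrier counted from the complex of the two partners, wherever nothing else is named.

Which pair of frontier orbitals lies closer in energy? The gap from the HOMO of partner A to the LUMO of partner B at B3LYP-D3(BJ)/def2-SVP, 6.5 eV, is larger than the gap from the HOMO of partner B to the LUMO of partner A at B3LYP-D3(BJ)/def2-SVP, 5.3 eV.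

Each partner must change shape to reach the transition state, and the two then interact. The electronic distortion energy of partner B at B3LYP-D3(BJ)/def2-SVP in the gas phase, 10.2 kcal/mol, is smaller than that of partner A, 20.7 kcal/mol. The 20.7 kcal/mol of electronic energy to distort partner A, the 10.2 kcal/mol of electronic energy to distort partner B and the electronic interaction energy of -16.6 kcal/mol between them add up to the barrier of 14.3 kcal/mol in electronic energy above the separated molecules at B3LYP-D3(BJ)/def2-SVP in the gas phase.

Across the whole step, the calculation has a reaction energy of -25.1 kcal/mol at ωB97M-V/def2-TZVP//B3LYP-D3(BJ)/def2-SVP in the gas phase, in free energy (low modes after Grimme, 1 M), between the minima at the two ends of the path. The climb itself comes out as a barrier of 26.6 kcal/mol at ωB97M-V/def2-TZVP//B3LYP-D3(BJ)/def2-SVP in the gas phase, in free energy (low modes after Grimme, 1 M), above the complex of the two partners. The blind forecast of 27.0 kcal/mol for the barrier in free energy (low modes after Grimme, 1 M) above the complex of the two partners at ωB97M-V/def2-TZVP//B3LYP-D3(BJ)/def2-SVP in the gas phase came out 0.4 kcal/mol too high, which counts as a hit.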